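The question: `C=[C:7](C)/[C:1](N)=[C:9](/N)[C:5](C)=O>>C=[C:7](C)[C:5](C)=O.N[C:9]#[C:1]N` has to make C5-C7 and break C9-C5 and C1-C7; what do these atoms bear, and what do they end up as? The steps of one class all share one pattern of changing bonds between the same elements; in this step a carbon-carbon bond forms, two carbon-carbon bonds break and a carbon-carbon double bond becomes a triple bond; the members are steps that start from one molecule, taken from a public data set and computed anew. The class takes in which changing bonds share an atom and leaves out all else in a structure; in size the members go up to 10 non-hydrogen atoms.

The reactant is a single open-chain molecule built on the double bond between C1 and C9. C1 bears an amino group and C7; C9 bears another amino group and C5. C7 is the substituted carbon of an isopropenyl group, bonded to a methyl group and double-bonded to a methylene end. C5 is the carbonyl carbon of an acetyl group, bonded to a methyl group and double-bonded to oxygen. The double bond between C1 and C9 is drawn with C5 and C7 on one side and the two amino groups on the other. A path of three bonds joins C5 and C7 in the reactant, through C9 and C1. None of the four atoms C1, C9, C5 and C7 bears a hydrogen. At the saddle point these four reacting atoms form a ring of four atoms.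

Two molecules result. In one, the new bond C5-C7 makes C5 the carbonyl carbon of a ketone that bears a methyl group and the isopropenyl group. In the other, C9-C1 rises to a triple bond, and C1 and C9 each bear one amino group.

B3LYP-D3(BJ)/def2-SVP for energies, geometries and harmonic frequencies alike, an ideal gas at 298.15 K and 1 atm; in this class one molecule passes through the saddle point, and barriers count from the minimum at the reactant end of the path. Zero-point energy, thermal enthalpy and entropy all change on the way up; the first two changes, and minus the temperature times the third, make the electronic barrier a free energy of activation. For this step the calculation gives 92.9 kcal/mol in electronic energy and 90.3 kcal/mol in free energy: its correction is -2.6 kcal/mol. The class is counted over 52 steps: their median correction is -3.0 kcal/mol, and four in five of them fall between -4.0 kcal/mol and -2.1 kcal/mol; the step told here lies inside that range. On a further step of the class take 3.0 kcal/mol off the electronic barrier and keep a margin of 1.0 kcal/mol: that held in at least four of five counted steps. What the median correction gives here, 89.9 kcal/mol, misses the computed 90.3 kcal/mol by 0.4 kcal/mol: inside the margin.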